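The forecaster's first thought on seeing the structures went to the oxygen that would have to move. The line to read is `FC(F)(F)C(F)(F)[CH:1]=[CH2:9].CC(C)[C:5](=[O:4])[O:8][OH:2]>>FC(F)(F)C(F)(F)[C@@H:1]1[CH2:9][O:2]1.CC(C)[C:5]([OH:4])=[O:8]`. As drawn, from left to right, this step is an epoxidation of an alkene by a peracid (the Prilezhaev reaction). Partner A is `[CH2:9]=[CH:1]C(F)(F)C(F)(F)F`, which bears C1 and C9, and partner B is `CC(C)[C:5](=[O:4])[O:8][OH:2]`, which bears O2, O4, C5, H2 and O8.

What do the drawings demand? In partner A, C1 and C9 share a double bond, and C1 also bears a pentafluoroethyl group. In partner B, O2 carries H2 and is joined to O8, and O8 is joined to C5. C5 also holds O4 as its carbonyl oxygen and a carbon with two methyl groups. Across the arrow, O2-O8 and O2-H2 break, while C9-O2, C1-O2 and H2-O4 form. One product holds a three-membered ring of two carbons and one oxygen. The C9-C1 bond drops to a single bond. In the other product, O8-C5 rises to a double bond and C5-O4 drops to a single bond.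

How hard should this be, and what should the saddle point look like? The forecaster reasoned that the pentafluoroethyl group on C1 would drain the double bond of the electron density wanted by the attacking oxygen. It reasoned that the attack should be harder than on an ordinary alkene. The forecaster expected the alkyl group on C5 to give O2 no help. The forecaster pictured O2-O8 clearly lengthened beyond its resting value. It reasoned that the proton would lag, with O2-H2 only slightly stretched and the hydrogen still largely on O2. The forecaster concluded that the deactivated alkene and the stretched peroxide bond would make the transition state late.

The calculation locates a saddle point with a single imaginary frequency of 476i cm-1. What of the peroxide bond? The path opens with O2-O8 measuring 1.43 Å at the reactant end of the path and arrives at O2-O8 measuring 1.87 Å at the transition state. The forecast of 1.86 Å for O2-O8 came out 0.01 Å too short, which counts as a hit.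

The hydrogen comes next. Here the path opens with O2-H2 measuring 0.99 Å at the reactant end of the path and arrives at O2-H2 measuring 1.04 Å at the transition state. The forecast of 1.02 Å for O2-H2 came out 0.02 Å too short, which counts as a hit.

On the receiving side, the saddle point has H2-O4 measuring 1.50 Å. Of the two new carbon-oxygen bonds, C9-O2 at the transition state, 1.97 Å, is shorter than C1-O2, 2.01 Å.

How high is the climb? Energies are given in free energy (low modes after Grimme, 1 atm) at ωB97X-D/def2-TZVP//B3LYP-D3(BJ)/def2-SVP in the gas phase, unless something else is named, and a barrier is counted from the complex of the two partners. Reshaping the two molecules for the saddle point has its price, and the electronic distortion energy of partner B at B3LYP-D3(BJ)/def2-SVP in the gas phase, 30.1 kcal/mol, is larger than that of partner A, 2.5 kcal/mol. Against that price stands an electronic interaction energy of -15.0 kcal/mol between the two distorted partners at the transition state at B3LYP-D3(BJ)/def2-SVP in the gas phase. The next question is the height of the saddle point in free energy. With the saddle point and the minima on both sides kept as optimised at B3LYP-D3(BJ)/def2-SVP, the barrier in free energy (low modes after Grimme, 1 atm) above the complex of the two partners in the gas phase comes to 23.6 kcal/mol at B3LYP-D3(BJ)/def2-SVP, 23.1 kcal/mol at B3LYP-D3(BJ)/def2-TZVP, 37.1 kcal/mol at M06-2X/def2-TZVP, 31.1 kcal/mol at ωB97X-D/6-311+G(d,p) and 32.5 kcal/mol at ωB97X-D/def2-TZVP. The blind forecast of 28.0 kcal/mol for the barrier in free energy (low modes after Grimme, 1 atm) above the complex of the two partners at ωB97X-D/def2-TZVP//B3LYP-D3(BJ)/def2-SVP in the gas phase came out 4.5 kcal/mol too low.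

The full step closes with a reaction energy in free energy (low modes after Grimme, 1 atm) between the minima at the two ends of the path at ωB97X-D/def2-TZVP//B3LYP-D3(BJ)/def2-SVP in the gas phase that comes to -47.1 kcal/mol.

Which way does charge move at the saddle point? Bond orders are Wiberg bond orders in the IAO basis and charges are IAO charges, at B3LYP-D3(BJ)/def2-SVP. Partner A has given up 0.29 e of charge at the transition state, and partner B has taken up 0.29 e of charge at the transition state. At the leaving end of the peroxide bond stand a charge of -0.16 e on O8 at the reactant end of the path and then a charge of -0.34 e on O8 at the transition state.

How far have the bonds come? Along the path the bonds change in one stage, and along the path O2-O8 changes before O2-H2. For the peroxide bond, O2-O8 has covered 49% of the way to its product bond order at the transition state. On the ring side, C9-O2 has covered 41% of the way to its product bond order, and C1-O2 has covered 37% of the way to its product bond order. For the hydrogen, H2-O4 has covered 21% of the way to its product bond order, and O2-H2 has covered 18% of the way to its product bond order. Over the whole set, the several forming and breaking bonds have made 33% of their change in bond order on average. The blind forecast that the transition state would be late does not hold: the saddle point is early.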